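The forecaster could see two drawings, the list of bonds that change, and the method to be used. It could see no energy, no optimised geometry and no bond order. The open compound is `Fc1ccccc1[C:9](/[CH:6]=[CH:8]\[CH:1]=[CH2:5])=[O:2]`, a ketone whose carbonyl carbon C9 carries a ring with a fluorine next to the point of attachment on one side and a four-carbon diene chain on the other. The product is `Fc1ccccc1[C:9]1=[CH:6][CH:8]=[CH:1][CH2:5][O:2]1`, a six-membered ring that holds one oxygen. Reading along the chain, the atoms are O2, C9, C6, C8, C1 and the terminal methylene carbon C5. One new bond is drawn, C5-O2, which closes the ring. In the drawings C9-O2 drops to a single bond, C6-C9 rises to a double bond, C8-C6 drops to a single bond, C1-C8 rises to a double bond, and C5-C1 drops to a single bond. The central double bond already has C9 and C1 on the same side, so the two ends of the chain can reach one another as drawn.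

On the barrier, the forecaster reasoned that a ring closure onto a carbonyl oxygen should be easier than the closure of an all-carbon chain. It mistakenly thought that the oxygen would be a soft, polarizable end for the new bond; a carbonyl oxygen is in fact hard and only weakly polarizable. The forecaster argued that the aryl group on C9 should push the other way, since its conjugation with the carbonyl group would be partly given up in the ring. It also expected the neighbouring fluorine to work against the flat arrangement that it pictured for the closure. From these counterweights the forecaster concluded that the climb should lie somewhat above that of a plain dienone.

On the new bond, the forecaster reasoned that the two ends would still be well apart when the electrons had gone about midway through their reshuffle, and it expected a long contact at the top of the path. On the position of the transition state, the forecaster judged that the open and closed forms should lie close in energy. It inferred that the top of the path would therefore stand in the middle, neither toward one end nor toward the other.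

Now the calculation, geometry ahead of energy. The optimised saddle point shows a C5-O2 distance of 1.97 Å at the transition state, against a C5-O2 distance of 1.43 Å at the product end of the path. For this contact, the blind forecast of 2.05 Å for C5-O2 at the transition state is 0.08 Å longer than the calculated value and counts as a hit.

Next comes the question of how the bonding along the chain looks at that point; here the bond orders are of Wiberg's kind, in the IAO basis and the charges are IAO charges, at B3LYP-D3(BJ)/def2-SVP. The closing contact carries a C5-O2 bond order of 0.38 at the transition state, and the carbonyl link has a C9-O2 bond order of 1.49. Along the carbon chain the calculation finds a C6-C9 bond order of 1.27, a C8-C6 bond order of 1.43 and a C1-C8 bond order of 1.41. The end of the chain shows a C5-C1 bond order of 1.43. Along the path the bonds change in one stage. Counted against the finished ring, C5-O2 has covered 38% of the way to its product bond order at the transition state. On where the top of the path stands, the blind forecast that the transition state would be central does not hold: this is an early transition state.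

That leaves the energies, and what follows is electronic energy at ωB97M-V/def2-TZVP on geometries from B3LYP-D3(BJ)/def2-SVP in the gas phase wherever nothing else is named, with each barrier counted from the minimum at the reactant end of the path. The closed ring comes out with a -8.3 kcal/mol reaction energy in electronic energy between the minima at the two ends of the path at ωB97M-V/def2-TZVP//B3LYP-D3(BJ)/def2-SVP in the gas phase. The surroundings were also varied: going from the gas phase to the SMD (solvation model based on density) continuum model of toluene at B3LYP-D3(BJ)/def2-SVP, in electronic energy, moves the barrier, counted from the reactant at its lowest located minimum, by 0.1 kcal/mol, which counts as about the same. Likewise, going from the gas phase to the SMD (solvation model based on density) continuum model of acetonitrile at B3LYP-D3(BJ)/def2-SVP, in electronic energy, moves the barrier, counted from the reactant at its lowest located minimum, by 0.1 kcal/mol, which counts as about the same. The geometry method on its own gives a barrier of 16.9 kcal/mol in electronic energy above the minimum at the reactant end of the path at B3LYP-D3(BJ)/def2-SVP in the gas phase. The climb to the saddle point is a barrier of 17.3 kcal/mol in electronic energy above the minimum at the reactant end of the path at ωB97M-V/def2-TZVP//B3LYP-D3(BJ)/def2-SVP in the gas phase. The blind forecast of 24.0 kcal/mol for the barrier in electronic energy above the minimum at the reactant end of the path at ωB97M-V/def2-TZVP//B3LYP-D3(BJ)/def2-SVP in the gas phase lies 6.7 kcal/mol over the calculated value.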